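`C[C:3](=[O:9])[C@H:7](c1ccncc1)[SiH3:8]>>C/[C:3]([O:9][SiH3:8])=[CH:7]/c1ccncc1`

`C[C:3](=[O:9])[C@H:7](c1ccco1)[SiH3:8]>>C/[C:3]([O:9][SiH3:8])=[CH:7]/c1ccco1`

One class holds both reactions shown: taken from left to right as drawn, either one is a 1,3-shift of a silyl group from carbon to oxygen.

The one change between the two structures is the ring on C7. The 4-pyridyl member carries a six-membered ring with one nitrogen, bonded to C7 through the ring carbon opposite that nitrogen. The 2-furyl member carries a five-membered ring with one oxygen, bonded to C7 through the ring carbon next to that oxygen. On the left-hand side of each reaction stands a ketone: C3 has a methyl group and its double bond to O9, and the neighbouring C7 holds the silicon atom Si8 besides the ring. On the right-hand side stands a silyl enol ether. The bond changes are alike for both members. The Si8-O9 bond forms, a bond that the left-hand side lacks. The Si8-C7 bond breaks. C7-C3 rises to a double bond, and C3-O9 drops to a single bond. The ring sits directly on C7, an atom whose bonds change, on both sides: on the left-hand side C7 is the carbon that bears Si8, on the right-hand side it is one end of the new carbon-carbon double bond.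

The four reaction energies are electronic energies, computed at B3LYP-D3(BJ)/def2-SVP; lower means more negative or less positive, and a lower member is named only where the two differ by more than 1.0 kcal/mol; structures are not part of the comparison: reactants and products are the gas-phase ones in both media; either member's reaction energy is a difference between the reactant and the product, each at its lowest located minimum: right-hand side less left-hand side. In the gas phase, -9.1 kcal/mol is computed as the reaction energy of the 4-pyridyl member, -10.8 kcal/mol as that of the 2-furyl member: a difference of 1.7 kcal/mol, and the 2-furyl member lies lower. The 4-pyridyl member's reaction energy in a conductor-like polarizable continuum model of toluene amounts to -8.1 kcal/mol, the 2-furyl member's to -9.5 kcal/mol; the difference comes to 1.4 kcal/mol, and the lower value belongs to the 2-furyl member. The 2-furyl member's reaction energy less the 4-pyridyl member's equals the energy of an exchange on paper, in which the 2-furyl member's reaction runs forwards and the 4-pyridyl member's backwards. The 4-pyridyl member's reaction energy shifts by +1.0 kcal/mol between the gas phase and the conductor-like model of toluene; the 2-furyl member's shifts by +1.3 kcal/mol; with its sign, the difference is -1.7 kcal/mol before and -1.4 kcal/mol after the change, 0.3 kcal/mol apart. For this class the count runs over 196 pairs, which draw on 185 reactions: signs aside, the median is 1.0 kcal/mol for a reaction energy's shift and 0.2 kcal/mol for a difference's change, and 0.4 kcal/mol bounds the change in eight pairs out of ten; of 145 pairs with a lower member in the gas phase, that member is still the lower in the conductor-like model of toluene in 143, the other one in none, and the call is too close in 2; this pair was itself counted for the class. For one more pair from the class, estimate the difference in the conductor-like model of toluene by the one in the gas phase; eight times out of ten the two lie within 0.4 kcal/mol; of the 145 ranked pairs the ranking survives in 143; a difference changes by 0.2 kcal/mol in the median, a reaction energy on its own shifts by 1.0 kcal/mol: at least twice as much; agreement between the two settings is counted; the accuracy of the continuum model is a separate matter. Held against that rule, this pair's difference changes by 0.3 kcal/mol, within the rule's 0.4 kcal/mol; the ranking is the same both times: the 2-furyl member lies lower in the gas phase and in the conductor-like model of toluene.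

How often such an estimate holds was counted on some computed cases of the class; for further cases it may hold less often.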